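Good morning, everyone. Start with what you have at the reactant end of the path: two partners, `[C-:6]#[O+:3]` and `C=[CH:7][C:5](=O)OC`. In the first, C6 is bound to O3 by a triple bond, with the formal negative charge on C6 and the formal positive charge on O3. In the second, C5 is the carbon of the ester group, and it is joined by a single bond to C7, the inner carbon of the vinyl group.

Now read the whole reaction as drawn: `[C-:6]#[O+:3].C=[CH:7][C:5](=O)OC>>C=[CH:7][C:6](=[O:3])[C:5](=O)OC`. What do you see on the right? C6 stands between C5 and C7, and O3 is attached to it by a double bond. The vinyl group sits on one side of C6 and the ester group on the other, so the product carries a ketone carbon right beside the ester group. Count the changes with me. C5-C7 breaks. C5-C6 forms, and C6-C7 forms. That makes two new bonds and one lost.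

You need two conventions for the walk along the path. By bond order is meant the Wiberg bond order in the IAO basis, by charge the IAO charge. And energies are given in electronic energy at B3LYP-D3(BJ)/def2-SVP in the gas phase, unless something else is named, and a barrier is counted from the complex of the two partners.

Now keep your eye on C6 and its two neighbours, C5 and C7. 24% into the stretch of the path in which the bonds change, the electronic energy at B3LYP-D3(BJ)/def2-SVP in the gas phase stands at 42.2 kcal/mol above the complex of the two partners; C5-C6 is 1.83 Å long (bond order 0.37), C6-C7 is 2.30 Å long (0.09), C5-C7 is 1.55 Å long (0.89).

Do the three carbon-carbon bonds change together or one after the other? Along the path C6-C7 lags behind C5-C6, and along the path C5-C7 lags behind C5-C6. You can put a figure on each bond: C5-C6 reaches half of its change at 28% of the stretch of the path in which the bonds change; C5-C7 reaches half of its change at 54% of that stretch; C6-C7 reaches half of its change at 66% of that stretch. Along the path the bonds change in one stage.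

Where does the transition state lie? The transition state comes at 58% of the stretch of the path in which the bonds change, and judged by how far the bond changes have come, the transition state is late.

How high is that transition state? The calculation finds a barrier in electronic energy above the complex of the two partners at B3LYP-D3(BJ)/def2-SVP in the gas phase that comes to 73.0 kcal/mol. Beside it stands a barrier in electronic energy above the complex of the two partners at ωB97M-V/def2-TZVP//B3LYP-D3(BJ)/def2-SVP in the gas phase that comes to 78.0 kcal/mol.

Now return to C7. What has become of C5-C7 and C6-C7? 98% into the stretch of the path in which the bonds change, the electronic energy at B3LYP-D3(BJ)/def2-SVP in the gas phase stands at 25.8 kcal/mol above the complex of the two partners; C5-C6 is 1.50 Å long (bond order 0.89), C6-C7 is 1.53 Å long (0.93), C5-C7 is 2.24 Å long (0.04).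

At 98% of that stretch the path is not yet at its end: the energy there lies 28.2 kcal/mol above the minimum at the product end of the path. The calculation gives a -2.4 kcal/mol reaction energy in electronic energy between the minima at the two ends of the path at B3LYP-D3(BJ)/def2-SVP in the gas phase. With the geometries unchanged, a better level, ωB97M-V/def2-TZVP, gives this step a reaction energy of +4.5 kcal/mol. In electronic energy the step is therefore uphill, not downhill.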